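`C[C:10]1=[CH:3][CH2:9][C:7](c2cc(F)cc(F)c2)=[CH:8][CH2:4]1`

Right, everyone, eyes on the ring. You have a six-membered carbon ring with two double bonds in it. One double bond joins C10 and C3, the other joins C7 and C8. C10 carries a methyl group, and C7 carries a phenyl ring with two fluorine atoms on it. Between those double bonds sit the two reacting atoms, C9 and C4. C9 stands between C3 and C7, so it is next door to the carbon with the fluorinated phenyl group. C4 stands between C8 and C10, so it is next door to the carbon with the methyl group. Each of the two carries two hydrogens, and the ones for you to watch are H9 on C9 and H4 on C4.

Here is the step as drawn: `C[C:10]1=[CH:3][CH2:9][C:7](c2cc(F)cc(F)c2)=[CH:8][CH2:4]1>>C[c:10]1[cH:3][cH:9][c:7](-c2cc(F)cc(F)c2)[cH:8][cH:4]1.[H][H]`. As drawn, from left to right, this step is a loss of dihydrogen from a cyclohexa-1,4-diene to an arene.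

Read the two sides against each other and you can list the drawn changes. H9-C9 breaks, C4-H4 breaks, and H9-H4 forms. On the right you find the same six ring carbons, with the methyl group still on C10 and the fluorinated phenyl group still on C7, beside one molecule of dihydrogen.

Now a word on the numbers we are going to use. By bond order is meant the Wiberg bond order in the IAO basis. Energies are given in electronic energy at B3LYP-D3(BJ)/def2-SVP in the gas phase, unless something else is named, and a barrier is counted from the minimum at the reactant end of the path.

Put your eye on H9 and H4, and on the two carbons that hold them, C9 and C4. In the calculation, at 1% of the stretch of the path in which the bonds change the electronic energy at B3LYP-D3(BJ)/def2-SVP in the gas phase is 20.9 kcal/mol above the minimum at the reactant end of the path, with H9-H4 at 1.62 Å (bond order 0.04), H9-C9 at 1.15 Å (0.87), C4-H4 at 1.15 Å (0.86).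

Where does the transition state lie? The transition state lies at 35% of the stretch of the path in which the bonds change. And how far have the bond changes come there? Judged by how far the bond changes have come, the transition state is central. How high is the climb to that saddle point? You get a barrier of 46.5 kcal/mol in electronic energy above the minimum at the reactant end of the path at B3LYP-D3(BJ)/def2-SVP in the gas phase. Beside it stands a barrier of 50.1 kcal/mol in electronic energy above the minimum at the reactant end of the path at ωB97M-V/def2-TZVP//B3LYP-D3(BJ)/def2-SVP in the gas phase.

Now take the two bonds that break, C4-H4 and H9-C9. Do they change together or one after the other? Along the path C4-H4 and H9-C9 change together. And which of them has come further at the transition state? At the transition state, C4-H4 and H9-C9 are about equally far along.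

Then turn back to H9-H4, the new bond between the two hydrogens. Next on the path, at 73% of the stretch of the path in which the bonds change the electronic energy at B3LYP-D3(BJ)/def2-SVP in the gas phase is 32.4 kcal/mol above the minimum at the reactant end of the path, with H9-H4 at 0.78 Å (bond order 0.86), H9-C9 at 1.90 Å (0.10), C4-H4 at 1.91 Å (0.10). At 73% of that stretch the path is not yet at its end: the energy there lies 33.9 kcal/mol above the minimum at the product end of the path. For the step the calculation finds a reaction energy of -1.5 kcal/mol in electronic energy between the minima at the two ends of the path at B3LYP-D3(BJ)/def2-SVP in the gas phase.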